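On seeing the two structures, the forecaster thought of a ring closure in which a four-carbon unit adds across one vinyl group of the ketone. The drawn reaction is `Br[C:7]([CH:4]=[CH2:8])=[CH2:3].C=CC(=O)[CH:5]=[CH2:2]>>C=CC(=O)[C@@H:5]1[CH2:3][C:7](Br)=[CH:4][CH2:8][CH2:2]1`. Two bonds form, C8-C2 and C3-C5, and the product holds a ring of six atoms with the bromine still on C7.

Which of the two new bonds would be further along? The forecaster reasoned that the carbonyl group makes its vinyl group hungry for electrons, and that this effect should be strongest at the terminal carbon C2. It reasoned that C5 next to the carbonyl group would bond more reluctantly, so C8-C2 was expected to be the tighter contact and C3-C5 the wider one at the saddle point.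

How high would the climb be? The forecaster judged the bromine on C7 to be a weak and mixed influence, and it thought that pairing C3 with C5 would not help. It therefore expected a barrier somewhat above that of an unsubstituted case, once the cost of bringing two molecules together was counted.

Where on the path would the saddle point lie? The forecaster reasoned that both contacts would still be long there, and it expected the ring to be far from its product geometry, so it guessed an early transition state.

Now to the calculation, and names come before anything else: partner A is `[CH2:8]=[CH:4][C:7](=[CH2:3])Br`, which bears C3, C4, C7 and C8, and partner B is `C=CC(=O)[CH:5]=[CH2:2]`, which bears C2 and C5. The reacting atoms form a ring of six atoms at the saddle point, which is endo, with the carbonyl group s-cis to the reacting C2-C5 double bond, and the optimised structure has a single imaginary frequency of 433i cm-1.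

What is the length of the bond to the terminal carbon of the vinyl group? The saddle point shows C8-C2 at 2.07 Å at the transition state. On this contact, the forecast of 2.12 Å for C8-C2 was 0.05 Å too long, which counts as a hit.

And the bond to the carbon beside the carbonyl group? Here the geometry has C3-C5 at 2.53 Å. The forecast of 2.40 Å for C3-C5 was 0.13 Å too short, which counts as a hit.

How high is the barrier? A convention is needed for this question: energies are given in free energy (harmonic, 1 atm) at ωB97M-V/def2-TZVP//B3LYP-D3(BJ)/def2-SVP in the gas phase, unless something else is named, and a barrier is counted from the separated molecules. Splitting the electronic barrier into its parts, the 18.6 kcal/mol of electronic energy to distort partner A, the 9.1 kcal/mol of electronic energy to distort partner B and the electronic interaction energy of -19.9 kcal/mol between them add up to the barrier of 7.8 kcal/mol in electronic energy above the separated molecules at B3LYP-D3(BJ)/def2-SVP in the gas phase. With the larger basis set the computed result is a 29.8 kcal/mol barrier in free energy (harmonic, 1 atm) above the separated molecules at ωB97M-V/def2-TZVP//B3LYP-D3(BJ)/def2-SVP in the gas phase. For the height, the blind forecast of 27.0 kcal/mol for the barrier in free energy (harmonic, 1 atm) above the separated molecules at ωB97M-V/def2-TZVP//B3LYP-D3(BJ)/def2-SVP in the gas phase was 2.8 kcal/mol too low.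

How far have the bonds come at the saddle point? For what follows, the bond orders are of Wiberg's kind, in the IAO basis and the charges are IAO charges, at B3LYP-D3(BJ)/def2-SVP. In these terms C8-C2 stands at 46% of its change in bond order at the transition state, while C3-C5 stands at 24% of its change in bond order. The mean is also available: on average the two forming bonds stand at 35% of their change in bond order. Regarding the place of the saddle point on the path, the blind forecast that the transition state would be early holds: this is an early transition state.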